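`FC(F)(F)[N:10]1[C:6](c2ccccc2)=[CH:9][C:2](=[O:4])[C:8]1=[O:3]`

The question is which bonds change between which atoms in this step, and what stands at those atoms.

A trifluoromethyl group stands on N10 and a phenyl group on the neighbouring C6, as the reaction drawn here displays: `FC(F)(F)[N:10]1[C:6](c2ccccc2)=[CH:9][C:2](=[O:4])[C:8]1=[O:3]>>FC(F)(F)/[N:10]=[C:6](\c1ccccc1)[CH:9]=[C:2]=[O:4].[C-:8]#[O+:3]`. As drawn, from left to right, this step is a loss of carbon monoxide from a pyrrole-2,3-dione to an imidoylketene.

The reactant `[O:4]=[C:2]1[CH:9]=[C:6](c2ccccc2)[N:10](C(F)(F)F)[C:8]1=[O:3]` has a ring of five atoms: N10, C6, C9, C2 and C8. C8 carries O3 as a carbonyl oxygen and C2 carries O4 in the same way, and the two carbonyl carbons are direct neighbours. Beside C2, C9 bears one hydrogen and a double bond to C6. N10 has three single bonds, to C6, to C8 and to the carbon of the trifluoromethyl group.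

Two bonds break as drawn, N10-C8 and C8-C2, and both belong to C8. C8 and O3 leave as carbon monoxide, `[C-:8]#[O+:3]`, in which C8-O3 is a triple bond, with a formal negative charge on C8 and a formal positive charge on O3. The other product, `[O:4]=[C:2]=[CH:9]/[C:6](=[N:10]/C(F)(F)F)c1ccccc1`, is an open chain. In it N10-C6 rises to a double bond, C9-C6 drops to a single bond and C2-C9 rises to a double bond. N10 has two neighbours in this chain, C6 and the trifluoromethyl carbon. C2, bonded to C9 and O4, is the central carbon of the ketene unit.

Every structure stays as optimised in the gas phase; a solvent model changes the energy alone; barriers are heights above the reactant at its lowest located minimum; one level serves throughout, B3LYP-D3(BJ)/def2-SVP, and the energies are electronic. This step's barrier stands at 35.7 kcal/mol in the gas phase and at 37.6 kcal/mol in a conductor-like polarizable continuum model of toluene, and the shift is +1.9 kcal/mol. In the class as counted, 245 steps, the median of the shifts is +2.8 kcal/mol, and +2.1 kcal/mol to +3.2 kcal/mol is the span of eight in ten; this step belongs to those counted and lies below that span. If a further step of this class is in question, add 2.8 kcal/mol to its barrier in the gas phase to estimate the one in the conductor-like model of toluene, in most cases within 0.7 kcal/mol (so far does the span reach from its median); no error of a continuum model is in that margin, only the spread of the shift. Taking this step as the case, 35.7 kcal/mol plus 2.8 kcal/mol is 38.5 kcal/mol; in the conductor-like model of toluene the calculation finds 37.6 kcal/mol, so that 0.9 kcal/mol lies between the two, outside the margin; without the 2.8 kcal/mol of the rule the gap is 1.9 kcal/mol.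

How often such an estimate holds was counted on some computed cases of the class; for further cases it may hold less often.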